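How high is the barrier of this step, and how far does that number differ from one level of theory to another?

Start with the drawing: `O=C(C(F)(F)F)/[CH:7]=[S+:9]/[O-:4].COC(=O)OC[C:5]#[CH:6]>>COC(=O)OC[C:5]1=[CH:6][C@H:7](C(=O)C(F)(F)F)[S:9][O:4]1`. On the left, C7 carries a hydrogen and a carbonyl group that bears a trifluoromethyl group, and C7 is double-bonded to S9, which carries O4. S9 has a formal positive charge and O4 a formal negative one. In the alkyne, C6 is the terminal carbon with its hydrogen, and C5 carries a methylene group joined through oxygen to the methyl carbonate. On the right, C7 is bonded to C6 and O4 to C5, so C5, C6, C7, S9 and O4 stand in one ring of five atoms. Two bonds form, C7-C6 and O4-C5, while C5-C6 goes from a triple to a double bond and C7-S9 drops to a single bond.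

The step drawn here, read from left to right, is a 1,3-dipolar cycloaddition of a sulfine (a thiocarbonyl oxide) to an alkyne. This sulfine has two forms, and this step starts from the one with the larger group on carbon across from the oxygen; its barrier and reaction energy count from that form alone.

The saddle point and the minima on both sides were optimised at B3LYP-D3(BJ)/def2-SVP. At the saddle point the reacting atoms form a ring of five atoms, and the arrangement is s-cis: the oxygen of the non-reacting carbonyl group on C7 stands on the same side of its bond to C7 as the double bond C7-S9. Every other level here is a single point on those geometries. Two questions are open. How high is the barrier at the level of the geometries, and how far from that value do the other levels lie? And what is the reaction energy at each level?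

Unless something else is named, barriers are counted from the separated molecules and given in electronic energy, in the gas phase, at B3LYP-D3(BJ)/def2-SVP. The calculation gives a barrier of 8.3 kcal/mol in electronic energy above the separated molecules at B3LYP-D3(BJ)/def2-SVP in the gas phase. For the whole step there is a reaction energy that comes to -66.5 kcal/mol in electronic energy between the separate, relaxed molecules of the two sides at B3LYP-D3(BJ)/def2-SVP in the gas phase.

Now take M06-2X/6-31G(d), on the same structures. The saddle point now has a barrier of 11.7 kcal/mol in electronic energy above the separated molecules at M06-2X/6-31G(d)//B3LYP-D3(BJ)/def2-SVP in the gas phase. Between the two sides of the step stands a reaction energy that comes to -70.5 kcal/mol in electronic energy between the separate, relaxed molecules of the two sides at M06-2X/6-31G(d)//B3LYP-D3(BJ)/def2-SVP in the gas phase. With B3LYP-D3(BJ)/def2-SVP as the reference, M06-2X/6-31G(d)//B3LYP-D3(BJ)/def2-SVP gives a barrier, counted from the separated molecules, that is 3.4 kcal/mol higher, in electronic energy in the gas phase.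

The remaining level is PBE0-D3(BJ)/def2-SVP. Single points here yield a barrier of 7.8 kcal/mol in electronic energy above the separated molecules at PBE0-D3(BJ)/def2-SVP//B3LYP-D3(BJ)/def2-SVP in the gas phase. The step as a whole has a reaction energy that comes to -74.0 kcal/mol in electronic energy between the separate, relaxed molecules of the two sides at PBE0-D3(BJ)/def2-SVP//B3LYP-D3(BJ)/def2-SVP in the gas phase. With B3LYP-D3(BJ)/def2-SVP as the reference, PBE0-D3(BJ)/def2-SVP//B3LYP-D3(BJ)/def2-SVP moves the barrier, counted from the separated molecules, by no more than 0.5 kcal/mol, in electronic energy in the gas phase: the two values count as about the same. Outside that comparison, ωB97M-V/def2-TZVP, which benchmarks usually find more accurate, gives this step a barrier of 19.5 kcal/mol and a reaction energy of -55.3 kcal/mol on the same geometries.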